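`CC(=O)O/[CH:6]=[CH:8]/[CH2:7][N:5]=[N+:2]=[N-:4]`

Student: Which bonds change in this reaction, and what does its path look like?

Tutor: Let us begin with the bonds that have to be made and broken: N4-C6 forms and N5-C7 breaks, in the reaction `CC(=O)O/[CH:6]=[CH:8]/[CH2:7][N:5]=[N+:2]=[N-:4]>>CC(=O)O[C@H:6]([CH:8]=[CH2:7])[N:4]=[N+:2]=[N-:5]`. Read the left side from the acetate group. C6 carries the oxygen of that group and stands in a double bond to C8. C8 is joined to the methylene carbon C7, and C7 holds the azide group through N5. The azide group is a chain of three nitrogens, with N2 in the middle and N4 at the free end. On the right side C6 still carries the acetate oxygen, and it now holds N4 as well, while N5 has become the free end of the chain. N2 stands bonded to both N4 and N5 on both sides of the drawing. The carbon skeleton changes with the azide group: C8-C6 drops to a single bond and C7-C8 rises to a double bond, which leaves C7 as a methylene end.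

As drawn, from left to right, this step is a [3,3]-sigmatropic shift of an allylic azide (Winstein rearrangement).

Now to the path: energies are given in electronic energy at B3LYP-D3(BJ)/def2-SVP in the gas phase, unless something else is named, and a barrier is counted from the minimum at the reactant end of the path. For the bonds, by bond order is meant the Wiberg bond order in the IAO basis. The path runs in one stage.

Where on that path does the transition state lie? The transition state comes at 48% of the stretch of the path in which the bonds change.

How high is the barrier? The calculation gives a barrier of 23.8 kcal/mol in electronic energy above the minimum at the reactant end of the path at B3LYP-D3(BJ)/def2-SVP in the gas phase. Beside it stands a barrier of 26.4 kcal/mol in electronic energy above the minimum at the reactant end of the path at ωB97M-V/def2-TZVP//B3LYP-D3(BJ)/def2-SVP in the gas phase.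

How far have the two bonds come at the transition state? The two forming and breaking bonds have made 50% of their change in bond order at the transition state, on average: by that measure (under 40% early, over 60% late) it is central; where it lies on the way, in per cent of the stretch, is another measure.

Which of the two has come further? At the transition state, N5-C7 is further along than N4-C6.

Now take the atoms N4, C6, N5 and C7 themselves: at 51% of the stretch of the path in which the bonds change the electronic energy at B3LYP-D3(BJ)/def2-SVP in the gas phase is 23.8 kcal/mol above the minimum at the reactant end of the path, with N4-C6 at 2.10 Å (bond order 0.36), N5-C7 at 2.23 Å (0.27).

Do the two bonds change together, or one behind the other? Along the path N4-C6 lags behind N5-C7. For each bond taken singly, N4-C6 reaches half of its change at 61% of the stretch of the path in which the bonds change, and N5-C7 reaches half of its change at 35% of that stretch.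

Turn once again to C6 and C7: at 100% of the stretch of the path in which the bonds change the electronic energy at B3LYP-D3(BJ)/def2-SVP in the gas phase is 6.7 kcal/mol above the minimum at the reactant end of the path, with N4-C6 at 1.52 Å (bond order 0.88), N5-C7 at 2.86 Å (0.02).

The point at 100% of that stretch is not the path's end: its energy stands 6.4 kcal/mol above the minimum at the product end of the path. The step carries a 0.3 kcal/mol reaction energy in electronic energy between the minima at the two ends of the path at B3LYP-D3(BJ)/def2-SVP in the gas phase.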